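Student: How does this open cation close its ring, and what does the closure cost?

Tutor: Which bond has to form here, how long is it at the saddle point, and how high is the climb to reach it? Take the step as drawn: `CC(C)(C)/[C:7]([C:6](=[OH+])[CH:4]=[CH2:9])=[CH:1]\F>>CC(C)(C)[C:7]1=[C:6](O)[CH+:4][CH2:9][C@H:1]1F`

The step drawn here, read from left to right, is a Nazarov cyclisation.

Read the left side atom by atom. C6 carries the oxygen with its hydrogen and the formal positive charge. C6 is joined to C4, which is double-bonded to the methylene end C9. C6 is also joined to C7, which is double-bonded to C1. C7 bears the tert-butyl group, and C1 bears the fluorine. Now the right side. C9-C1 forms, and nothing breaks. C9-C4 drops to a single bond and C7-C1 drops to a single bond, while C6-C7 rises to a double bond and the bond from C6 to the oxygen drops to a single bond. The drawn product holds a five-membered ring, with the formal positive charge on C4.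

So how close must the chain ends come? The optimised saddle point has C9-C1 at 2.13 Å at the transition state, and the product has C9-C1 at 1.54 Å at the product end of the path.

How much of the new bond exists there? Here the bond orders are of Wiberg's kind, in the IAO basis and the charges are IAO charges, at B3LYP-D3(BJ)/def2-SVP. The saddle point has a bond order of 0.40 for C9-C1 at the transition state, and C9-C1 has made 39% of its change in bond order. What about the bonds around the ring? The same structure has a bond order of 1.45 for C9-C4, a bond order of 1.31 for C7-C1 and a bond order of 1.33 for C4-C6.

What charge do the two ends bring, and what do they hold at the saddle point? The chain end C9 has -0.15 e on C9 at the reactant end of the path and -0.19 e on C9 at the transition state. Its partner C1 has 0.25 e on C1 at the reactant end of the path and 0.23 e on C1 at the transition state.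

Where on the path does this structure lie? In the calculation, the transition state is early, and the path has a single stage.

Now the energies. What follows is free energy (low modes after Grimme, 1 atm) at ωB97X-D/def2-TZVP on geometries from B3LYP-D3(BJ)/def2-SVP in the gas phase wherever nothing else is named, with each barrier counted from the minimum at the reactant end of the path.

How high is the climb? The closure costs a barrier of 14.1 kcal/mol in free energy (low modes after Grimme, 1 atm) above the minimum at the reactant end of the path at ωB97X-D/def2-TZVP//B3LYP-D3(BJ)/def2-SVP in the gas phase.

And where does the step end? The ring closure comes out with a -8.5 kcal/mol reaction energy in free energy (low modes after Grimme, 1 atm) between the minima at the two ends of the path at ωB97X-D/def2-TZVP//B3LYP-D3(BJ)/def2-SVP in the gas phase.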